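`[H]/N=[CH:8]\[N+:7]([O-:6])=[C:1]=C`

An imino group and one hydrogen sit on C8, and C8 is bonded to N7, which also bears the oxygen O6, in the step `[H]/N=[CH:8]\[N+:7]([O-:6])=[C:1]=C>>[H]/N=[CH:8]\[O:6][N:7]=[C:1]=C`. The steps classed with this one are steps that start from one molecule, taken from a public data set and computed anew; they share one pattern of bonds with it: a carbon-oxygen bond forms and a carbon-nitrogen bond breaks. Of a structure only the changing bonds, and which of them have an atom in common, decide on membership; 10 non-hydrogen atoms is the largest member's size.

The reactant is an open chain with one branch point, and it is drawn as a neutral molecule with separated formal charges. N7 is the branch point: it has three neighbours, C8, O6 and C1, and carries the formal positive charge. O6 is a terminal oxygen, bonded to N7 alone, and carries the formal negative charge. C1 bears no hydrogen; it has a double bond to N7 on one side and a double bond to a methylene end on the other, a run of two cumulated double bonds. C8 is the carbon that changes partner, and it takes its hydrogen and its imino group with it, the imino nitrogen carrying one hydrogen of its own. The C8-O6 bond forms and the C8-N7 bond breaks, between two atoms that are neighbours in the reactant. At the saddle point three of the four labelled atoms form a ring, and the fourth, C1, lies outside it. In the product O6, once terminal, links C8 to N7 and is neutral, and N7, now with two neighbours, O6 and C1, is neutral as well.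

In this class one molecule passes through the saddle point; its barriers here are measured from the minimum at the reactant end of the path, at B3LYP-D3(BJ)/def2-SVP, on that level's own geometries and harmonic frequencies, the gas ideal at 1 atm, 298.15 K. Three terms lead from the electronic barrier to the free energy of activation: zero-point energy, thermal enthalpy, and minus the temperature times the entropy, each as a change. This step's barrier goes from 28.7 kcal/mol in electronic energy to 27.7 kcal/mol in free energy: by -1.0 kcal/mol. In the 137 steps counted for this class the median correction is -2.3 kcal/mol, four in five from -3.4 kcal/mol to -0.6 kcal/mol; this step's correction lies inside that range. With only the electronic barrier of a further step in hand: take off 2.3 kcal/mol, keep 1.7 kcal/mol as margin; at least four of five counted steps lay inside. Here: 28.7 kcal/mol less 2.3 kcal/mol leaves 26.4 kcal/mol, against 27.7 kcal/mol computed: 1.3 kcal/mol apart, inside the margin.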